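`C[C:5]#[CH:9].C1CC1[S:4][OH:8]>>C/[CH:5]=[CH:9]/[S@:4](C1CC1)=[O:8]`

`C[C:5]#[CH:9].Fc1ccccc1[S:4][OH:8]>>C/[CH:5]=[CH:9]/[S@@:4](c1ccccc1F)=[O:8]`

The two reactions drawn here belong to one class: read from left to right, each is a syn addition of a sulfenic acid to an alkyne over five centres, giving the vinyl sulfoxide.

One change separates the two drawings: S4 carries a cyclopropyl ring in the cyclopropyl member and a 2-fluorophenyl ring in the 2-fluorophenyl member. This group sits directly on S4, an atom that gains a bond. It is attached through a ring carbon, and in the 2-fluorophenyl member the fluorine stands on the ring carbon next to that one.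

The alkyne is propyne in both members, `[CH:9]#[C:5]C`. C5 is the inner alkyne carbon and bears the methyl group; C9 is the terminal carbon and bears its own hydrogen. The other partner is the sulfenic acid, `[OH:8][S:4]C1CC1` in the cyclopropyl member and `[OH:8][S:4]c1ccccc1F` in the 2-fluorophenyl member. In each, S4 is bonded to O8, and O8 carries H8.

The bond changes are common to both members: C5-H8 forms, C9-S4 forms and O8-H8 breaks. The products are the vinyl sulfoxides `C/[CH:5]=[CH:9]/[S@@:4](=[O:8])C1CC1` and `C/[CH:5]=[CH:9]/[S@:4](=[O:8])c1ccccc1F`. In each, C5 and C9 are joined by a double bond, C5 holds the methyl group and the former H8, and S4 links C9, O8 and the ring group.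

No lower barrier is named where the two lie within 1.0 kcal/mol; both members' barriers are counted from the separated molecules; one set of geometries, from B3LYP-D3(BJ)/def2-SVP, serves both levels; electronic energy and the gas phase apply to every barrier here.

At B3LYP-D3(BJ)/def2-SVP one finds a barrier of 11.8 kcal/mol for the cyclopropyl member and of 11.2 kcal/mol for the 2-fluorophenyl member; with 0.6 kcal/mol between the two, the barriers are too close to call.

The barriers at B3LYP-D3(BJ)/def2-TZVP are 14.8 kcal/mol for the cyclopropyl member and 12.6 kcal/mol for the 2-fluorophenyl member; the gap is 2.2 kcal/mol, and the lower barrier is the 2-fluorophenyl member's.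

The change from B3LYP-D3(BJ)/def2-SVP to B3LYP-D3(BJ)/def2-TZVP moves the cyclopropyl member's barrier by +3.0 kcal/mol and the 2-fluorophenyl member's by +1.4 kcal/mol; the 2-fluorophenyl member's barrier less the cyclopropyl member's makes a gap of -0.6 kcal/mol before the change and of -2.2 kcal/mol after, a move of 1.6 kcal/mol.

With 274 pairs of 197 reactions of this class counted, a single barrier moves by a median of 1.8 kcal/mol, the gap of a pair by a median of 0.4 kcal/mol, signs left aside; eight of ten gaps stay within 0.8 kcal/mol; 119 of the pairs have a gap that is called at B3LYP-D3(BJ)/def2-SVP: at B3LYP-D3(BJ)/def2-TZVP the order is kept in 102 of these, turned round in none and too close to call in 17; this pair is among those counted.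

If a further pair of this class is in question, the gap at B3LYP-D3(BJ)/def2-TZVP is usually found within 0.8 kcal/mol of the gap at B3LYP-D3(BJ)/def2-SVP; a barrier by itself moves by 1.8 kcal/mol in the median, at least twice as far as a gap (0.4 kcal/mol); none of these numbers says how accurate either level is.

Worked on this pair: a move of 1.6 kcal/mol, beyond the allowance of 0.8 kcal/mol; at B3LYP-D3(BJ)/def2-SVP the two are too close to call; at B3LYP-D3(BJ)/def2-TZVP the 2-fluorophenyl member has the lower barrier.

How often such an estimate holds was counted on some computed cases of the class; for further cases it may hold less often.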